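`c1ccc([C:2]#[N+:3][S-:5])cc1.COC(=O)OC[C:8]#[CH:9]>>COC(=O)OC[c:8]1[c:2](-c2ccccc2)[n:3][s:5][cH:9]1`

`c1ccc([C:2]#[N+:3][S-:5])cc1.FC(F)(F)C[C:8]#[CH:9]>>FC(F)(F)C[c:8]1[c:2](-c2ccccc2)[n:3][s:5][cH:9]1`

The pair shown is made of two reactions of a single class: each time, from left to right as drawn, a 1,3-dipolar cycloaddition of a nitrile sulfide to an alkyne.

Same in both: the partner that carries C2, N3 and S5. It has a phenyl ring on C2, C2 triple-bonded to N3, and N3 bonded to S5. N3 is drawn with a positive formal charge, S5 with a negative one. The other molecule on the left-hand side is an alkyne: C8 and C9 are joined by a triple bond, C9 carries a hydrogen, and C8 carries a methylene carbon. The right-hand side of each reaction is one molecule containing a five-membered ring. Its atoms run C2, N3, S5, C9, C8 and back to C2. The new bonds, the same in both reactions, are C2-C8 and S5-C9. C2-N3 and C8-C9, triple on the left, are bonds of that ring on the right. Both formal charges are gone, and no connection between atoms on the left is cut.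

The one changed group is on the methylene carbon: a methoxycarbonyloxy group, attached through an oxygen, in the methoxycarbonyloxy member, and a trifluoromethyl group, attached through its carbon, in the trifluoromethyl member. It stands on no atom whose bonds change, and the methylene carbon lies between it and C8. The right-hand side has the same arrangement, with C8 now a ring atom.

A difference of 1.0 kcal/mol or less is too close to call; above that, the lower reaction energy is the more negative or less positive one; either member's reaction energy is a difference between the separate, relaxed molecules of the two sides: right-hand side less left-hand side; the level B3LYP-D3(BJ)/def2-SVP and the gas phase are common to the four reaction energies; neither kind of energy has structures of its own: structures and harmonic frequencies are those of B3LYP-D3(BJ)/def2-SVP; free energy is meant at 298.15 K, with each molecule as an ideal gas at 1 atm; a product that is one molecule has less free motion than the two reactants had, and only the free energy counts that loss of entropy.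

In electronic energy the methoxycarbonyloxy member shows a reaction energy of -83.5 kcal/mol, the trifluoromethyl member one of -80.6 kcal/mol; the difference comes to 2.9 kcal/mol, and the lower value belongs to the methoxycarbonyloxy member.

In free energy the reaction energy of the methoxycarbonyloxy member is -64.7 kcal/mol and that of the trifluoromethyl member -62.2 kcal/mol: a difference of 2.5 kcal/mol, and the methoxycarbonyloxy member lies lower.

The difference, the trifluoromethyl member's reaction energy less the methoxycarbonyloxy member's, is what a formal exchange would cost or give: the trifluoromethyl member's reaction forwards together with the methoxycarbonyloxy member's backwards.

Between electronic energy and free energy the shifts in reaction energy are +18.8 kcal/mol for the methoxycarbonyloxy member, +18.4 kcal/mol for the trifluoromethyl member; with its sign, the difference is +2.9 kcal/mol before and +2.5 kcal/mol after the change, 0.4 kcal/mol apart.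

For this class the count runs over 434 pairs, which draw on 325 reactions: by size, reaction energies shift by 17.2 kcal/mol in the median and differences change by 0.4 kcal/mol; eight in ten differences change by no more than 0.9 kcal/mol; of 229 pairs with a lower member in electronic energy, that member is still the lower in free energy in 205, the other one in none, and the call is too close in 24; this pair was itself counted for the class.

Looking ahead to the next pair of this class, carry the difference in electronic energy over unchanged; eight times out of ten the difference in free energy lies within 0.9 kcal/mol of that; in 205 of the 229 ranked pairs the lower member stays the same; for a single reaction energy the median shift is 17.2 kcal/mol: at least twice a difference's 0.4 kcal/mol; the counts compare one setting with the other and give no verdict on the harmonic treatment.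

Carried over unchanged, this pair's difference would be off by 0.4 kcal/mol, within the 0.9 kcal/mol allowed; and the methoxycarbonyloxy member keeps the lower reaction energy from electronic energy to free energy.

How often such an estimate holds was counted on some computed cases of the class; for further cases it may hold less often.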